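`O=[C:3]1[CH:7]=[CH:4][C@@:8]1(F)c1cccnc1>>O=[C:3]=[CH:7]/[CH:4]=[C:8](/F)c1cccnc1`

`CC[C@:8]1(F)[CH:4]=[CH:7][C:3]1=O>>CC/[C:8](F)=[CH:4]\[CH:7]=[C:3]=O`

One class holds both reactions shown: taken from left to right as drawn, either one is an electrocyclic ring opening of a cyclobutenone to a vinylketene.

What stays the same in both reactions, the 3-pyridyl member and the ethyl member: the left-hand side is a four-membered carbon ring holding a ketone and one ring double bond, with a fluorine on the ring carbon that has no hydrogen, and the right-hand side is an open chain ending in a ketene. Reading the ring by its labels, C3 is the carbonyl carbon, C7 and C4 share the ring double bond, and C8 bears the fluorine and is bonded to both C3 and C4. On the right-hand side C3 is the ketene carbon, and C8, with its fluorine, is the other end of the chain. C3-C8 breaks, which opens the ring. C3-C7 rises to a double bond, C4-C8 rises to a double bond, and C7-C4 drops to a single bond. The one group that changes is the second substituent on C8: a 3-pyridyl ring, joined through a ring carbon, in the 3-pyridyl member, and an ethyl group, joined through its methylene carbon, in the ethyl member. On both sides of each reaction it sits directly on C8, an atom whose bonds change: a ring carbon on the left-hand side, a doubly bonded chain carbon on the right-hand side.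

Structures are not part of the comparison: reactants and products are the gas-phase ones in both media; lower means further towards the negative; at 1.0 kcal/mol or less apart, two reaction energies are too close to call; only the medium changes; the reaction energies stay electronic and at B3LYP-D3(BJ)/def2-SVP; right-hand side less left-hand side, taken between the reactant and the product, each at its lowest located minimum: that is either member's reaction energy.

Taken in the gas phase, the reaction energy is -9.8 kcal/mol in the 3-pyridyl member's case and -6.8 kcal/mol in the ethyl member's: the 3-pyridyl member is lower in reaction energy by 3.0 kcal/mol.

The 3-pyridyl member's reaction energy in a conductor-like polarizable continuum model of toluene amounts to -8.7 kcal/mol, the ethyl member's to -5.9 kcal/mol: a difference of 2.8 kcal/mol, and the 3-pyridyl member lies lower.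

On paper, the ethyl member's reaction forwards and the 3-pyridyl member's backwards add up to an exchange, whose energy is the ethyl member's reaction energy less the 3-pyridyl member's.

The step from the gas phase to the conductor-like model of toluene changes the reaction energy of the 3-pyridyl member by +1.1 kcal/mol and that of the ethyl member by +0.9 kcal/mol; the difference reads +3.0 kcal/mol in the gas phase and +2.8 kcal/mol in the conductor-like model of toluene and so changes by 0.2 kcal/mol.

Within the class (275 counted pairs from 256 reactions), a pair's difference changes by a median of 0.3 kcal/mol, against 1.0 kcal/mol for a reaction energy alone, both as sizes; in eight pairs out of ten the change is 0.5 kcal/mol or less; a lower member is named in the gas phase in 198 pairs; in the conductor-like model of toluene that member stays lower in 188, gives way in none, and the call is too close in 10; that count includes this pair.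

In the case of one more pair from this class, the difference in the conductor-like model of toluene can be put equal to the one in the gas phase, a rule that is off by 0.5 kcal/mol or less eight times out of ten; the ranking is kept in 188 of 198 ranked pairs; the 0.3 kcal/mol of a difference compares with 1.0 kcal/mol for a reaction energy on its own: at least double; the counts compare one setting with the other and give no verdict on the continuum model.

This pair: a change of 0.2 kcal/mol in the difference, within the 0.5 kcal/mol that covers eight pairs in ten; the ranking is the same both times: the 3-pyridyl member lies lower in the gas phase and in the conductor-like model of toluene.

How often such an estimate holds was counted on some computed cases of the class; for further cases it may hold less often.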